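I have the step in front of me: `C[Si](C)(C)/[C:9](=[C:1](\C)[CH3:6])[CH:4]=[O:3]>>C[Si](C)(C)/[C:9]([C:1](C)=[CH2:6])=[CH:4]/[OH:3]`.

The forecaster reasoned that H6-C6 would be a strong bond. It argued that a methyl carbon would part with this hydrogen at a cost.

Now I read the drawing myself. C6 is a methyl carbon on C1. C1 carries a second methyl group and is double-bonded to C9. C9 carries the trimethylsilyl group and the aldehyde carbon C4. C4 is double-bonded to O3. H6 leaves C6 and lands on O3. H6-C6 breaks and H6-O3 forms. The double bonds move as well. C6-C1 rises to a double bond. C9-C4 rises to a double bond. C1-C9 drops to a single bond. C4-O3 drops to a single bond. The trimethylsilyl group stays on C9. The second methyl group stays on C1.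

The step drawn here, read from left to right, is a [1,5] sigmatropic shift of hydrogen from a methyl group, cis to the carbonyl group, to the oxygen of an enone or enal, giving a dienol.

Back to the forecaster. The forecaster reasoned that the hydrogen would have to pass through a bent and partly bonded arrangement between C6 and O3. It argued that these two atoms would be poorly aligned in the planar reactant. The forecaster judged that the trimethylsilyl group on C9 would be electronically mild. It expected that group to do little for the barrier. The forecaster expected a barrier set by the strong bond and the awkward passage. The forecaster assumed that the dienol would be less stable than the conjugated aldehyde. It inferred that the step would run uphill. It concluded that the transition state would be late. It pictured the hydrogen further from C6 than a symmetric arrangement would place it. It pictured H6 already close to O3. The forecaster concluded with one value for the barrier and one length for each of H6-C6 and H6-O3.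

Now I go to the calculation, one item at a time. I start where the hydrogen starts. The optimised reactant has an H6-C6 distance of 1.10 Å at the reactant end of the path. Moving on along the path, I reach an H6-C6 distance of 1.38 Å at the transition state. The forecast of 1.38 Å for H6-C6 was exactly right, which counts as a hit.

I commit to that and go to the oxygen end. In `[CH2:6]=[C:1](C)/[C:9](=[CH:4]\[OH:3])[Si](C)(C)C` the calculation has an H6-O3 distance of 0.97 Å at the product end of the path. Back along the path I reach an H6-O3 distance of 1.26 Å at the transition state. The forecast of 1.24 Å for H6-O3 was 0.02 Å too short, which counts as a hit.

Distances are settled. Before I go further, I fix the terms: bond orders are Wiberg bond orders in the IAO basis and charges are IAO charges, at B3LYP-D3(BJ)/def2-SVP.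

Now I ask how far the bonds have come. I begin with the frame of heavy atoms. It shows C6-C1 with a bond order of 1.38 at the transition state and C9-C4 with a bond order of 1.39. With them stand C1-C9 with a bond order of 1.33 and C4-O3 with a bond order of 1.44. Then the moving hydrogen. It has H6-O3 with a bond order of 0.41 and H6-C6 with a bond order of 0.44. For the new bond, H6-O3 has made 50% of its change in bond order. For the old bond, H6-C6 has made 54% of its change in bond order. Set side by side, at the transition state, H6-C6 and H6-O3 are about equally far along. On average the two forming and breaking bonds stand at 52% of their change in bond order at the transition state.

What does that make of the whole transition state? The blind forecast that the transition state would be late does not hold: the transition state is central. One more fact about the course of the step: along the path the bonds change in one stage.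

Charges come next. For the moving atom I set H6 with a charge of 0.16 e at the reactant end of the path beside H6 with a charge of 0.27 e at the transition state. For C6 I set C6 with a charge of -0.39 e at the reactant end of the path beside C6 with a charge of -0.46 e at the transition state. For O3 I set O3 with a charge of -0.41 e at the reactant end of the path beside O3 with a charge of -0.42 e at the transition state.

Energy now. Before any energy, I fix the terms once more: unless the sentence names something else, read every energy as free energy (harmonic, 1 M) at ωB97M-V/def2-TZVP on geometries from B3LYP-D3(BJ)/def2-SVP in the gas phase and every barrier as measured from the minimum at the reactant end of the path. Going from `CC(C)=C(C=O)[Si](C)(C)C` to `C=C(C)/C(=C\O)[Si](C)(C)C`, the calculation finds a 4.5 kcal/mol reaction energy at ωB97M-V/def2-TZVP//B3LYP-D3(BJ)/def2-SVP in the gas phase, in free energy (harmonic, 1 M), between the minima at the two ends of the path.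

The last thing I ask: how high is the climb? The calculation gives a barrier of 24.5 kcal/mol at ωB97M-V/def2-TZVP//B3LYP-D3(BJ)/def2-SVP in the gas phase, in free energy (harmonic, 1 M), above the minimum at the reactant end of the path. The blind forecast of 34.0 kcal/mol for the barrier in free energy (harmonic, 1 M) above the minimum at the reactant end of the path at ωB97M-V/def2-TZVP//B3LYP-D3(BJ)/def2-SVP in the gas phase was 9.5 kcal/mol too high.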